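In `C[S@:1]([CH2:7][C:9](c1cccnc1)=[CH2:4])=[O:3]>>C[S:1][O:3][CH2:4][C:9](c1cccnc1)=[CH2:7]`, C4-O3 forms and C7-S1 breaks. The starting molecule is a sulfoxide: S1 carries a methyl group, the oxygen O3 and the methylene carbon C7, and it is drawn with a defined configuration. C7 is joined to C9, and C9 bears two further groups: a double bond to the methylene carbon C4, and a pyridine ring, attached at a ring carbon that is separated from the ring nitrogen by one other carbon. Neither C4 nor C7 carries any substituent beyond its hydrogens. The three carbons C7, C9 and C4 form the allyl part, with S1 on one end, and O3 moves to the other end; at the transition state S1, O3, C4, C9 and C7 form a ring of five atoms. In the same step, C9-C7 rises to a double bond, while C4-C9 and S1-O3 each drop to a single bond. In the product O3 links S1 to C4, and C7 is a terminal methylene; S1 holds two single bonds, to the methyl carbon and to O3, and is drawn with no configuration. Of this reaction's class 32 reactions are computed by us and summarised on a card (the numbers of one class's reactions, counted together); each is, as drawn, a [2,3]-sigmatropic rearrangement of an allylic sulfoxide or selenoxide (the Mislow-Evans type); they all start from an allyl methyl sulfoxide with a group on the middle carbon or an (E) group on the far end carbon of the allyl part, or a sulfoxide with an unsubstituted allyl group and a carbon group other than methyl on sulfur; each holds 11 to 15 non-hydrogen atoms in all. Electronic energies throughout, at ωB97M-V/def2-TZVP//B3LYP-D3(BJ)/def2-SVP in the gas phase; barriers are measured from the minimum at the reactant end of the path. Half of the card's barriers lie under 24.4 kcal/mol, half over it; the middle eight tenths reach from 23.0 kcal/mol to 26.3 kcal/mol. On its own members, one left out at a time, the card's estimate errs by 1.3 kcal/mol on the mean and stays within two kcal/mol for 81% of them. The estimate for this reaction is 24.3 kcal/mol: the median of the members beside it. 26.2 kcal/mol is the barrier from this reaction's own calculation. Held against the range that eight in ten of the card's barriers fill, this barrier lies at its upper edge, within 0.1 kcal/mol of that end. The estimate came out 1.9 kcal/mol too low, a miss larger than the card's mean error of 1.3 kcal/mol. At the saddle point, for C4-O3 eight of ten of the card's reactions have 2.03 Å to 2.13 Å, the card estimates 2.06 Å, and the calculation gives 2.07 Å; for C7-S1 eight of ten of the card's reactions have 2.44 Å to 2.61 Å, the card estimates 2.48 Å, and the calculation gives 2.46 Å.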